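The forecaster could see two drawn molecules, the list of bonds that change, and the name of the method; it could see no energy, no length and no bond order from the calculation. The structures themselves say a good deal. Partner A is `C[N-:8][N+:1]#[C:4]C(F)(F)F`, which bears N1, C4 and N8, and partner B is `[CH2:6]=[C:7](C)[N+](=O)[O-]`, which bears C6 and C7. In partner A a chain of three atoms, N8, N1 and C4, carries a formal negative charge on N8 and a formal positive charge on N1; N8 bears a methyl group and C4 bears a trifluoromethyl group. In partner B the atom C7 holds both a methyl group and a nitro group, while C6 is a plain methylene end. The product `C[N:8]1[N:1]=[C:4](C(F)(F)F)[CH2:6][C@@:7]1(C)[N+](=O)[O-]` is a ring of five members. To reach it, C4-C6 forms and N8-C7 forms. As drawn, C4-N1 drops to a double bond and C6-C7 drops to a single bond.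

From this alone the forecaster reasoned toward the geometry of the saddle point. It thought that the carbon end of the three-atom chain would be the more nucleophilic terminus, and that the unsubstituted methylene would be the electrophilic and open end of the alkene. The carbon-carbon contact was therefore expected to be the shorter of the two at the saddle point. The forecaster argued that the carbon bearing methyl and nitro would carry much of the negative character of a polarised saddle point, so the nitrogen-carbon contact should stay long.

For the barrier the forecaster weighed opposing influences. It reasoned that a dipole of this type would be reactive and would need little deformation, and that the nitro group should make the alkene a good electrophile. Against this, the forecaster thought that the trifluoromethyl group would weaken the nucleophilic carbon, and that the doubly substituted carbon would make the approach of the nitrogen end harder. The forecaster concluded that the bonds would still be long at the saddle point and that much heat should be released, so it expected the transition state to come early.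

The calculation can now be followed item by item, beginning with the geometry. The reacting atoms close a ring of five atoms at the saddle point, and the optimised structure has a C4-C6 distance of 2.25 Å at the transition state. On the carbon-carbon contact, the forecast of 2.20 Å for C4-C6 is 0.05 Å shorter than the calculated value and counts as a hit. The other new contact appears with an N8-C7 distance of 2.63 Å. The forecast of 2.60 Å for N8-C7 is 0.03 Å shorter than the calculated value and counts as a hit.

The electronic side of the same structure needs a convention: by bond order is meant the Wiberg bond order in the IAO basis, by charge the IAO charge, at B3LYP-D3(BJ)/def2-SVP. At this point on the path the analysis finds a bond order of 0.27 for C4-C6 at the transition state and a bond order of 0.13 for N8-C7. The bonds that were already present stand at a bond order of 2.03 for C4-N1 and a bond order of 1.61 for C6-C7. Between the two molecules some charge has moved: partner A has given up 0.12 e of charge at the transition state. Expressed as progress, on average the two forming bonds stand at 19% of their change in bond order at the transition state. Regarding the place of the saddle point on the path, the blind forecast that the transition state would be early holds: this is an early transition state.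

The energies remain, and they too need a convention: energies are given in enthalpy at M06-2X/def2-TZVP//B3LYP-D3(BJ)/def2-SVP in the gas phase, unless something else is named, and a barrier is counted from the separated molecules. The ring closure comes with a -68.5 kcal/mol reaction energy in enthalpy between the separate, relaxed molecules of the two sides at M06-2X/def2-TZVP//B3LYP-D3(BJ)/def2-SVP in the gas phase. A split of the electronic energy at the saddle point is also available: the 7.6 kcal/mol of electronic energy to distort partner A, the 3.2 kcal/mol of electronic energy to distort partner B and the electronic interaction energy of -15.7 kcal/mol between them add up to the barrier of -4.9 kcal/mol in electronic energy above the separated molecules at B3LYP-D3(BJ)/def2-SVP in the gas phase. For the height of the saddle point the computed result is a barrier of 1.7 kcal/mol in enthalpy above the separated molecules at M06-2X/def2-TZVP//B3LYP-D3(BJ)/def2-SVP in the gas phase. As to that height, the blind forecast of 11.5 kcal/mol for the barrier in enthalpy above the separated molecules at M06-2X/def2-TZVP//B3LYP-D3(BJ)/def2-SVP in the gas phase lies 9.8 kcal/mol over the calculated value.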